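I start with the ring of atoms at the saddle point in which the bonds change, and for that I need the reaction as drawn: `CO[C:6]([O:8][C@H:5](c1ccccc1)[CH:1]=[CH2:7])=[CH2:4]>>CO[C:6](=[O:8])[CH2:4][CH2:7]/[CH:1]=[CH:5]\c1ccccc1`. I walk along the labels of the reactant. C4 is the methylene end of a carbon-carbon double bond. Its partner C6 carries a methoxy group and O8. O8 is joined to C5. C5 carries the phenyl ring and C1. C1 is double-bonded to C7, the other methylene end. So the walk runs C4, C6, O8, C5, C1, C7. I commit to the changes now. C4-C7 forms, joining the two ends of that chain. O8-C5 breaks. C6-O8 rises to a double bond, and this gives the ester group of the product. C5-C1 rises to a double bond. C4-C6 drops to a single bond. C1-C7 drops to a single bond. As drawn, from left to right, this step is a Claisen-type [3,3]-sigmatropic rearrangement of an allyl vinyl or allyl aryl ether, sulfide or amine.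

At the saddle point these six atoms form a ring, and the calculation has that ring as a chair, with the atoms lying roughly as in the chair form of cyclohexane. I take this saddle point and the minima on both sides as optimised at B3LYP-D3(BJ)/def2-SVP. Each other level I use is a single point on those structures. How high is the barrier? What happens to it at M06-2X/6-311+G(d,p)? What happens to it at ωB97X-D/6-311+G(d,p)? I leave these questions open for now. The level is B3LYP-D3(BJ)/def2-SVP in the gas phase, the energies are given in electronic energy and a barrier is counted from the reactant at its lowest located minimum, unless something else is named.

I take the shifts one level at a time. In electronic energy in the gas phase, the change from B3LYP-D3(BJ)/def2-SVP to M06-2X/6-311+G(d,p)//B3LYP-D3(BJ)/def2-SVP raises the barrier, counted from the reactant at its lowest located minimum, by 6.3 kcal/mol. I move on to the remaining level. In electronic energy in the gas phase, the change from B3LYP-D3(BJ)/def2-SVP to ωB97X-D/6-311+G(d,p)//B3LYP-D3(BJ)/def2-SVP raises the barrier, counted from the reactant at its lowest located minimum, by 4.7 kcal/mol.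

Now I want the barriers themselves. Keeping the structures of the saddle point and of the minima on both sides as B3LYP-D3(BJ)/def2-SVP gave them, the barrier in electronic energy above the reactant at its lowest located minimum in the gas phase is 19.7 kcal/mol at B3LYP-D3(BJ)/def2-SVP, 26.0 kcal/mol at M06-2X/6-311+G(d,p) and 24.4 kcal/mol at ωB97X-D/6-311+G(d,p).

Last comes the whole step, from reactant to product. I begin with a reaction energy of -37.5 kcal/mol at B3LYP-D3(BJ)/def2-SVP in the gas phase, in electronic energy, between the reactant and the product, each at its lowest located minimum. Next I write down a reaction energy of -35.4 kcal/mol at M06-2X/6-311+G(d,p)//B3LYP-D3(BJ)/def2-SVP in the gas phase, in electronic energy, between the reactant and the product, each at its lowest located minimum. I finish with a reaction energy of -39.5 kcal/mol at ωB97X-D/6-311+G(d,p)//B3LYP-D3(BJ)/def2-SVP in the gas phase, in electronic energy, between the reactant and the product, each at its lowest located minimum.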